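`[H]/N=[C:6](/N)[C:7](=C)/[N:3]=[N:5]/C`

Let us start with the ring: at the saddle point the reacting atoms C6, C7, N3 and N5 form a ring of four atoms, and every bond that changes lies in it. We draw the reactant, `[H]/N=[C:6](/N)[C:7](=C)/[N:3]=[N:5]/C`. C6 is the amidine carbon, carrying an imine nitrogen and an amino group. It is bonded to C7, which also bears a terminal methylene and N3. N3 is double-bonded to N5, and N5 carries the methyl group.

Now the product, `[H]/N=[C:6](/N)[N:5](C)[N:3]=[C:7]=C`. The amidine carbon has left C7 and sits on N5. Reading the two drawings side by side, C6-C7 breaks and C6-N5 forms. N3-N5 drops to a single bond, and C7-N3 rises to a double bond, which leaves C7 with two cumulated double bonds, one to N3 and one to the methylene. The whole amidine group moves from one end of the chain C7, N3, N5 to the other end, and the chain itself closes the ring with C6.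

The saddle point and the minima on both sides were optimised at B3LYP-D3(BJ)/def2-SVP; the other levels are single points on those geometries. What do we want to know? How high is the barrier for this shift of the amidine group? And how does that number differ from level to level for this one saddle point?

Before any energy goes on the board, we fix the convention: barriers are counted from the minimum at the reactant end of the path; unless something else is named they are given in electronic energy, in the gas phase, at B3LYP-D3(BJ)/def2-SVP.

We take the shifts before the barriers themselves, and we begin with the dispersion term, where at B3LYP-D3(BJ)/def2-SVP, in electronic energy, the D3(BJ) dispersion term moves the barrier, counted from the minimum at the reactant end of the path, by 0.2 kcal/mol, which counts as about the same. Then we leave the geometry's own level for a single point: set against B3LYP-D3(BJ)/def2-SVP, M06-2X/def2-TZVP//B3LYP-D3(BJ)/def2-SVP raises the barrier, counted from the minimum at the reactant end of the path, by 2.1 kcal/mol, both in electronic energy in the gas phase. For the remaining level the same question has this answer: set against B3LYP-D3(BJ)/def2-SVP, ωB97M-V/def2-TZVP//B3LYP-D3(BJ)/def2-SVP raises the barrier, counted from the minimum at the reactant end of the path, by 2.2 kcal/mol, both in electronic energy in the gas phase.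

With the shifts written down, we put the barriers next to them in one line, in the same order of levels: the barrier in electronic energy above the minimum at the reactant end of the path in the gas phase, always with the saddle point and the minima on both sides as optimised at B3LYP-D3(BJ)/def2-SVP, comes to 66.0 kcal/mol at B3LYP-D3(BJ)/def2-SVP, 66.2 kcal/mol at B3LYP/def2-SVP, 68.1 kcal/mol at M06-2X/def2-TZVP and 68.2 kcal/mol at ωB97M-V/def2-TZVP.

What does the step cost or give back between its two minima? At the geometry's own level we find a reaction energy in electronic energy between the minima at the two ends of the path at B3LYP-D3(BJ)/def2-SVP in the gas phase that comes to 7.8 kcal/mol. Leaving out the dispersion term, we have a reaction energy in electronic energy between the minima at the two ends of the path at B3LYP/def2-SVP//B3LYP-D3(BJ)/def2-SVP in the gas phase that comes to 8.0 kcal/mol. The next single point yields a reaction energy in electronic energy between the minima at the two ends of the path at M06-2X/def2-TZVP//B3LYP-D3(BJ)/def2-SVP in the gas phase that comes to 7.7 kcal/mol. The final entry on the board is a reaction energy in electronic energy between the minima at the two ends of the path at ωB97M-V/def2-TZVP//B3LYP-D3(BJ)/def2-SVP in the gas phase that comes to 10.8 kcal/mol.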